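Look at the step as drawn, `C1[CH2:7][CH:2]1[CH2:5][OH:1]>>C1[CH2:7][CH2:5][CH:2]1[OH:1]`, and start with what sits on the reacting atoms. C5 is a methylene carbon that carries the hydroxyl oxygen O1. Its other neighbour, C2, is the one ring carbon with a substituent, and it holds a single hydrogen. C7 is a ring methylene next to C2, and an unlabelled methylene completes the three-membered carbon ring. The class of this step gathers steps that start from one molecule, drawn from two public data sets and recomputed alike, in each of which, as here, a carbon-carbon bond forms, a carbon-oxygen bond forms, a carbon-carbon bond breaks and a carbon-oxygen bond breaks. The sorting looks at the changing bonds and at which of them share an atom, at nothing beyond in the molecule; the members hold up to 10 non-hydrogen atoms. What are you looking at, then, in this molecule? The reactant is cyclopropylmethanol, and the product is cyclobutanol. Which bonds change? In the ring, C2-C7 breaks, and the three-membered ring opens there. On the side chain, O1-C5 breaks, and the hydroxyl group leaves C5. Where do those atoms go? O1-C2 forms, and C5-C7 forms. At the saddle point the reacting atoms O1, C2, C5 and C7 form a ring of four atoms. What is new in the product? A four-membered carbon ring with C5 as a member, and C2 bearing the hydroxyl group. Counted from the minimum at the reactant end of the path: electronic energies, gas phase, geometries from B3LYP-D3(BJ)/def2-SVP throughout. The barrier of this step: 94.2 kcal/mol at B3LYP/def2-SVP; 93.5 kcal/mol at B3LYP-D3(BJ)/def2-SVP; the move, -0.7 kcal/mol. The class's own record, 95 steps computed alike: a median move of -0.6 kcal/mol, eight of ten from -1.2 kcal/mol to 0.0 kcal/mol: this step lies inside that span. Add the class's median to a barrier at B3LYP/def2-SVP: in eight of ten or more of these steps the sum lay within 0.6 kcal/mol of the barrier at B3LYP-D3(BJ)/def2-SVP; on a next step of the class allow for as much. With nothing added this step's barriers at B3LYP/def2-SVP and at B3LYP-D3(BJ)/def2-SVP lie 0.7 kcal/mol apart; the class's median added gives a sum of 93.6 kcal/mol, 0.1 kcal/mol away: within the allowance. This step is itself among the 95 steps counted.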